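As drawn, the step is `C/[N+:7]([CH2-:6])=[CH:2]/[C:3](C)=O.C/[CH:8]=[N:5]/C>>C[N:7]1[CH2:6][N:5](C)[C@H:8](C)[C@H:2]1[C:3](C)=O`. In the first molecule, C6 is a methylene end with the formal negative charge. N7 next to it carries a methyl group and the formal positive charge and is double-bonded to C2, and C2 carries a carbonyl group with a methyl group on it. In the imine, C8 carries a methyl group and a hydrogen, and N5 carries a methyl group.

As drawn, from left to right, this step is a 1,3-dipolar cycloaddition of an azomethine ylide to an imine. Two bonds form, C2-C8 and C6-N5, and C8-N5 and C2-N7 each drop to a single bond. The product holds a five-membered ring. The transition state is endo, with the C3 carbonyl group s-cis to the C2-N7 double bond.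

How high is the climb to that transition state, and does it stay one number once the kind of energy changes? Start with the bare electronic energy. The setting, unless another is named: electronic energy, ωB97M-V/def2-TZVP//B3LYP-D3(BJ)/def2-SVP, the gas phase, with a barrier measured from the separated molecules. The climb comes out as a 9.0 kcal/mol barrier at ωB97M-V/def2-TZVP//B3LYP-D3(BJ)/def2-SVP in the gas phase, in electronic energy, above the separated molecules.

What happens once the vibrations enter? Zero-point energy is the energy of vibration that a molecule keeps even at absolute zero. Counted in, it gives a 10.9 kcal/mol barrier at ωB97M-V/def2-TZVP//B3LYP-D3(BJ)/def2-SVP in the gas phase, in electronic energy with zero-point energy, above the separated molecules.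

Where does enthalpy place the same saddle point? The calculation arrives at a 10.2 kcal/mol barrier at ωB97M-V/def2-TZVP//B3LYP-D3(BJ)/def2-SVP in the gas phase, in enthalpy, above the separated molecules.

And free energy? The harmonic treatment of the vibrations yields a 24.1 kcal/mol barrier at ωB97M-V/def2-TZVP//B3LYP-D3(BJ)/def2-SVP in the gas phase, in free energy (harmonic, 1 atm), above the separated molecules.

What does the treatment of the low modes change? Handled after Grimme, they give a 24.3 kcal/mol barrier at ωB97M-V/def2-TZVP//B3LYP-D3(BJ)/def2-SVP in the gas phase, in free energy (low modes after Grimme, 1 atm), above the separated molecules.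

One choice remains, the standard state. With the harmonic treatment, the molar standard state brings a 22.2 kcal/mol barrier at ωB97M-V/def2-TZVP//B3LYP-D3(BJ)/def2-SVP in the gas phase, in free energy (harmonic, 1 M), above the separated molecules. With the low modes handled after Grimme, it brings a 22.4 kcal/mol barrier at ωB97M-V/def2-TZVP//B3LYP-D3(BJ)/def2-SVP in the gas phase, in free energy (low modes after Grimme, 1 M), above the separated molecules.

Where does the step lead? The path ends with a reaction energy of -28.7 kcal/mol at B3LYP-D3(BJ)/def2-SVP in the gas phase, in electronic energy, between the minima at the two ends of the path. The same path shows a reaction energy of -36.2 kcal/mol at ωB97M-V/def2-TZVP//B3LYP-D3(BJ)/def2-SVP in the gas phase, in electronic energy, between the minima at the two ends of the path.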